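I start with the two molecules as drawn, `C=[C:4](C)[N:3](C)[C:5](O)=[O:6]` and `C[OH:9]`. N3 carries three carbon groups: a methyl, the alkenyl carbon C4, and the carboxyl carbon C5. C4 itself holds a methyl and a terminal methylene. C5 holds a hydroxyl and the doubly bonded O6. In the second molecule O9 carries a methyl and H9.

Now the product, `C=[C:4](C)[C:5](O)([OH:6])[N:3](C)[O:9]C`. I go through what has to change. N3-C4 breaks. C5-C4 forms, so the alkenyl group moves from nitrogen to the neighbouring carbon. O9-H9 breaks. N3-O9 forms, and the methoxy group ends up on nitrogen. O6-H9 forms, and C5-O6 drops to a single bond. C5 ends with two hydroxyl groups, C4 and N3 around it.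

I count the reacting atoms at the saddle point: C4, N3, C5, O6, H9, O9. They form a ring of six atoms there.

How high is the barrier for all of this in one step? And how does the number depend on the level named with it? I fix the convention before any energy: barriers are counted from the separated molecules; unless something else is named they are given in electronic energy, in the gas phase, at B3LYP-D3(BJ)/def2-SVP.

The geometries were optimised at B3LYP-D3(BJ)/def2-SVP, and on its own structures the calculation finds an 87.5 kcal/mol barrier in electronic energy above the separated molecules at B3LYP-D3(BJ)/def2-SVP in the gas phase.

Next I take the level with the same basis set, as a single point. It yields a 92.3 kcal/mol barrier in electronic energy above the separated molecules at B3LYP/def2-SVP//B3LYP-D3(BJ)/def2-SVP in the gas phase. As for the shift, going from B3LYP-D3(BJ)/def2-SVP to B3LYP/def2-SVP//B3LYP-D3(BJ)/def2-SVP, in electronic energy in the gas phase, raises the barrier, counted from the separated molecules, by 4.8 kcal/mol.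

Then the remaining level, again as a single point. Here the step has a 98.9 kcal/mol barrier in electronic energy above the separated molecules at M06-2X/def2-TZVP//B3LYP-D3(BJ)/def2-SVP in the gas phase. Against the geometry's own level, going from B3LYP-D3(BJ)/def2-SVP to M06-2X/def2-TZVP//B3LYP-D3(BJ)/def2-SVP, in electronic energy in the gas phase, raises the barrier, counted from the separated molecules, by 11.4 kcal/mol.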